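The forecaster saw what you see now: the structures, the bonds that change, the level, the medium and the question, and it saw no number from the calculation. Here is the reaction as drawn: `C1(=NN(C(=O)C[N:1](CC(C)C)CC(C)C)[C@@H](C1)c1c(O)cccc1)C.[CH3:2][Cl:7]>>CC(C[N+:1](CC(N1N=C(C[C@H]1c1ccccc1O)C)=O)(CC(C)C)[CH3:2])C.[Cl-:7]`. In kind, the step is a substitution of halide by a tertiary amine.

What can you read off? The substrate has a five-membered ring holding two adjacent nitrogens. One ring nitrogen carries a carbonyl group, and a methylene group links that carbonyl to N1, which bears two isobutyl groups. The ring also carries a hydroxyphenyl group. On the left stand two neutral molecules, and on the right stand a cation with four carbon groups on N1 and a chloride ion. N1-C2 forms and C2-Cl7 breaks.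

What did the forecaster make of this? The forecaster reasoned that the lone pair of N1 would attack C2 from behind and expel chloride. It reasoned that turning two neutral molecules into an ion pair would cost energy and stretch the carbon-chlorine bond strongly. The forecaster thought N1 would be a rather poor nucleophile. It expected the two isobutyl groups to hamper the approach. It expected the amide carbonyl to draw electron density from N1 through the methylene link. Both effects should raise the barrier, and they should keep the forming bond somewhat long. It thought the phenol hydroxyl might reach the departing chloride and bring the barrier down. It judged that the geometry might rule that contact out. It also expected that bringing the two molecules together would add a free-energy cost on top of the electronic barrier.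

So how high does the barrier lie? A neural network potential named OrbMol v2 provided both geometries and energies. Counting starts at the separate molecules, with gas-phase free energy (1 atm, 298 K, Grimme's treatment of low modes), unless noted. For these two reactants the calculation arrives at a barrier that comes to 32.4 kcal/mol. The blind forecast of 35.0 kcal/mol for the barrier was 2.6 kcal/mol too high. The path was traced from one initial conformer.

What does the saddle point look like? The optimised structure has N1-C2-Cl7 at 176° in the transition structure. GFN2-xTB supplied the Wiberg bond orders and the charges. On that scale you read a bond order of 0.34 for N1-C2 at the saddle point and a bond order of 0.57 for C2-Cl7.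

Now take the lengths, one bond at a time. The bond that breaks is C2-Cl7. Your two pictures of it are C2-Cl7 measuring 1.79 Å at the start of the path and C2-Cl7 measuring 2.26 Å in the transition state. The forecast of 2.40 Å for C2-Cl7 was 0.14 Å too long.

And the bond that forms? For this one you have an N1-C2 distance of 1.50 Å at the end of the path and N1-C2 measuring 2.08 Å in the transition state. The forecast of 2.00 Å for N1-C2 came out 0.08 Å too short. The potential approximates ωB97M-V/def2-TZVPD.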